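A: Take `C/[C:6](=[CH:1]/[CH-:3][N+:8](c1ccccc1Cl)=[CH2:10])[CH3:2]>>C[C:6](/[CH:1]=[CH:3]\[N:8](c1ccccc1Cl)[CH3:10])=[CH2:2]`: H2-C10 has to form and H2-C2 has to break.

B: And the skeleton between those two carbons?

A: C2-C6 rises to a double bond and C1-C3 rises to a double bond, while C6-C1 drops to a single bond and N8-C10 drops to a single bond. The formal charges on N8 and C3 in the reactant are gone in the product. The step drawn here, read from left to right, is a [1,6] shift of hydrogen from a methyl group, cis to the dipole on the far carbon of the vinyl group, to the methylene end of a vinyl azomethine ylide, giving an N-methyl-1-aminodiene.

B: One saddle point, then, and one hydrogen in transit between C2 and C10. What does its barrier come to? And what happens to that number when the kind of energy, the level or the medium changes?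

A: We need a starting convention: what follows is electronic energy at ωB97M-V/def2-TZVP on geometries from B3LYP-D3(BJ)/def2-SVP in the gas phase, with each barrier counted from the reactant at its lowest located minimum, wherever nothing else is named. On that footing the step has a barrier of 7.1 kcal/mol at ωB97M-V/def2-TZVP//B3LYP-D3(BJ)/def2-SVP in the gas phase, in electronic energy, above the reactant at its lowest located minimum.

B: What about zero-point energy?

A: With it included, the step has a barrier of 5.8 kcal/mol at ωB97M-V/def2-TZVP//B3LYP-D3(BJ)/def2-SVP in the gas phase, in electronic energy with zero-point energy, above the reactant at its lowest located minimum.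

B: Enthalpy next?

A: The enthalpy of activation is the enthalpy difference between the saddle point and the reactant, each with its zero-point and thermal energy on top of the electronic energy. The step has a barrier of 4.8 kcal/mol at ωB97M-V/def2-TZVP//B3LYP-D3(BJ)/def2-SVP in the gas phase, in enthalpy, above the reactant at its lowest located minimum.

B: And free energy?

A: Treated harmonically, the step has a barrier of 7.4 kcal/mol at ωB97M-V/def2-TZVP//B3LYP-D3(BJ)/def2-SVP in the gas phase, in free energy (harmonic, 1 atm), above the reactant at its lowest located minimum.

B: What if the low modes are handled differently?

A: Then the step has a barrier of 7.0 kcal/mol at ωB97M-V/def2-TZVP//B3LYP-D3(BJ)/def2-SVP in the gas phase, in free energy (low modes after Grimme, 1 atm), above the reactant at its lowest located minimum.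

B: And with the other standard state?

A: The harmonic treatment gives a barrier of 7.4 kcal/mol at ωB97M-V/def2-TZVP//B3LYP-D3(BJ)/def2-SVP in the gas phase, in free energy (harmonic, 1 M), above the reactant at its lowest located minimum. The low-mode treatment gives a barrier of 7.0 kcal/mol at ωB97M-V/def2-TZVP//B3LYP-D3(BJ)/def2-SVP in the gas phase, in free energy (low modes after Grimme, 1 M), above the reactant at its lowest located minimum.

B: Now keep the geometries and change the level. What comes out?

A: On the geometries optimised at B3LYP-D3(BJ)/def2-SVP, the saddle point's and those of the minima on both sides, the barrier in electronic energy above the reactant at its lowest located minimum in the gas phase comes to 5.1 kcal/mol at B3LYP-D3(BJ)/def2-SVP, 7.9 kcal/mol at B3LYP-D3(BJ)/def2-TZVP, 6.8 kcal/mol at M06-2X/6-311+G(d,p), 5.2 kcal/mol at M06-2X/6-31G(d) and 7.1 kcal/mol at ωB97M-V/def2-TZVP.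

B: How does each compare with the level of the geometries?

A: Take the shifts one at a time. To begin with, in electronic energy in the gas phase, the change from B3LYP-D3(BJ)/def2-SVP to B3LYP-D3(BJ)/def2-TZVP//B3LYP-D3(BJ)/def2-SVP raises the barrier, counted from the reactant at its lowest located minimum, by 2.8 kcal/mol. Next, in electronic energy in the gas phase, the change from B3LYP-D3(BJ)/def2-SVP to M06-2X/6-311+G(d,p)//B3LYP-D3(BJ)/def2-SVP raises the barrier, counted from the reactant at its lowest located minimum, by 1.7 kcal/mol. Finally, in electronic energy in the gas phase, the change from B3LYP-D3(BJ)/def2-SVP to M06-2X/6-31G(d)//B3LYP-D3(BJ)/def2-SVP moves the barrier, counted from the reactant at its lowest located minimum, by 0.1 kcal/mol: the two values count as about the same.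

B: And the medium?

A: Four continuum calculations address that. In the first, at B3LYP-D3(BJ)/def2-SVP, in electronic energy, a conductor-like polarizable continuum model of acetonitrile in place of the gas phase moves the barrier, counted from the reactant at its lowest located minimum, by 0.8 kcal/mol: the two values count as about the same. In the second, at B3LYP-D3(BJ)/def2-SVP, in electronic energy, the SMD (solvation model based on density) continuum model of acetonitrile in place of the gas phase moves the barrier, counted from the reactant at its lowest located minimum, by 0.7 kcal/mol: the two values count as about the same. In the third, at B3LYP-D3(BJ)/def2-SVP, in electronic energy, a conductor-like polarizable continuum model of toluene in place of the gas phase moves the barrier, counted from the reactant at its lowest located minimum, by 0.5 kcal/mol: the two values count as about the same. In the fourth, at B3LYP-D3(BJ)/def2-SVP, in electronic energy, the SMD (solvation model based on density) continuum model of toluene in place of the gas phase moves the barrier, counted from the reactant at its lowest located minimum, by 0.3 kcal/mol: the two values count as about the same.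

B: Where does the step lead?

A: The step has a -29.2 kcal/mol reaction energy at ωB97M-V/def2-TZVP//B3LYP-D3(BJ)/def2-SVP in the gas phase, in electronic energy, between the minima at the two ends of the path. The path shows a -25.2 kcal/mol reaction energy at B3LYP-D3(BJ)/def2-SVP in the gas phase, in electronic energy, between the minima at the two ends of the path.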